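Which alkene carbon ends up on the ethyl-bearing nitrogen when the azide `CCN=[N+]=[N-]` closes a ring with the alkene `C=C(C)C`, and can the calculation tell the two options apart?

Start with the atoms. In `CC[N:1]=[N+:8]=[N-:4]` the ethyl group sits on N1, N8 is the central nitrogen with the formal plus charge, and N4 is the terminal nitrogen with the formal minus charge. In `C[C:2](C)=[CH2:9]` C2 carries the two methyl groups and C9 is the methylene end. Each alkene carbon can go to either end of the azide, and that makes the fork.

One way is the substituted carbon at substituted nitrogen path, `CC[N:1]=[N+:8]=[N-:4].C[C:2](C)=[CH2:9]>>CC[N:1]1[N:8]=[N:4][CH2:9][C:2]1(C)C`. Here the new bonds are N1-C2 and N4-C9, and the product is `CCN1N=NCC1(C)C`, with the two methyl groups on the ring carbon bonded to the ethyl-bearing nitrogen. The other way is the substituted carbon at terminal nitrogen path, `CC[N:1]=[N+:8]=[N-:4].C[C:2](C)=[CH2:9]>>CC[N:1]1[N:8]=[N:4][C:2](C)(C)[CH2:9]1`. Here the new bonds are N1-C9 and N4-C2, and the product is `CC[N:1]1[CH2:9][C:2](C)(C)[N:4]=[N:8]1`, with the two methyl groups on the ring carbon bonded to N4 and the methylene bonded to N1. Note to self: C2 and C9 swap nitrogen partners between the two paths, and the labels stay with the atoms.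

Either way two bonds form and nothing is drawn as breaking. N1-N8 drops to a single bond, and so does C2-C9. Each product is a five-membered ring holding N1, N8, N4, C2 and C9. At the transition state, too, the reacting atoms form a ring of five atoms.

Three things are open. How high is each barrier? How far apart do the two barriers come out? And at the transition states, where do the two paths differ?

Now to the transition states, one path at a time. Charges are IAO charges and bond orders are Wiberg bond orders in the IAO basis, at B3LYP-D3(BJ)/def2-SVP. Take the substituted carbon at substituted nitrogen path, which pairs C2 with N1 and C9 with N4. What charge do the two alkene carbons carry here? The saddle point has 0.08 e on C2 at the transition state of the substituted carbon at substituted nitrogen path and -0.31 e on C9. Now the substituted carbon at terminal nitrogen path, which pairs C9 with N1 and C2 with N4. Its saddle point has 0.03 e on C2 at the transition state of the substituted carbon at terminal nitrogen path and -0.26 e on C9.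

Next, the heights. The level is ωB97M-V/def2-TZVP//B3LYP-D3(BJ)/def2-SVP in the gas phase and the energies are given in electronic energy, unless something else is named; a barrier is counted from the separated molecules. Side by side, the barrier in electronic energy above the separated molecules at ωB97M-V/def2-TZVP//B3LYP-D3(BJ)/def2-SVP in the gas phase on the substituted carbon at substituted nitrogen path, 21.1 kcal/mol, and that on the substituted carbon at terminal nitrogen path, 21.6 kcal/mol, are about the same.

How wide is the gap? The barrier in electronic energy above the separated molecules at ωB97M-V/def2-TZVP//B3LYP-D3(BJ)/def2-SVP in the gas phase of the substituted carbon at terminal nitrogen path and that of the substituted carbon at substituted nitrogen path lie 0.5 kcal/mol apart, which counts as about the same. On the question I opened with, the substituted carbon at substituted nitrogen path and the substituted carbon at terminal nitrogen path lie too close to name a winner.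

What does differ between the two saddle points? How evenly have the two forming bonds come along in each? The synchronicity at the transition state of the substituted carbon at substituted nitrogen path, 0.88, is smaller than that at the transition state of the substituted carbon at terminal nitrogen path, 0.99. As for the place on the path, the transition state is early in both paths. The two paths are about the same in the mean share of their change in bond order that the two forming bonds have made and the charge on N4, all at the transition state. The ethyl-bearing nitrogen is next: the charge on N1 at the transition state of the substituted carbon at terminal nitrogen path, -0.20 e, is more positive than that at the transition state of the substituted carbon at substituted nitrogen path, -0.23 e.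

The two rings are isomers, each with its own reaction energy: the reaction energy in electronic energy between the separate, relaxed molecules of the two sides at ωB97M-V/def2-TZVP//B3LYP-D3(BJ)/def2-SVP in the gas phase on the substituted carbon at substituted nitrogen path, -30.7 kcal/mol, is higher than that on the substituted carbon at terminal nitrogen path, -32.0 kcal/mol. One more pair of barriers belongs beside the earlier pair: the barrier in electronic energy above the separated molecules at B3LYP-D3(BJ)/def2-SVP in the gas phase on the substituted carbon at substituted nitrogen path, 14.6 kcal/mol, and that on the substituted carbon at terminal nitrogen path, 15.5 kcal/mol, are about the same.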